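I start with the drawing. The step reads `COc1ccc([C:3]([CH2:9][CH2:6][CH:2]=[CH2:8])=[CH2:4])cc1>>COc1ccc([C:3](=[CH2:9])[CH2:4][CH2:8][CH:2]=[CH2:6])cc1`. C3 carries the para-methoxyphenyl ring and a double bond to the methylene end C4. C3 also carries a chain running through C9 and C6 to C2, and C2 is double-bonded to the methylene end C8. C9 and C6 are plain methylene carbons. The ring substituent stands on C3 and on no other reacting atom.

Now I read off the bonds. C8-C4 forms and C6-C9 breaks. C2-C6 rises to a double bond, and so does C9-C3. C8-C2 drops to a single bond, and so does C3-C4. The reacting atoms make a ring of six atoms, chair in shape at the saddle point.

As drawn, from left to right, this step is a Cope rearrangement.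

The molecules on the two sides of this step are the same, though atoms have changed places: the step is degenerate.

What would one say from the structures alone? The forecaster reasoned that the chair ring would set the barrier. It reasoned that a conjugating aryl group on C3 would stabilise the delocalised character of that allyl fragment. It expected the methoxy group to strengthen this slightly. The forecaster concluded that the barrier should lie somewhat below that of the parent hexadiene. It also reasoned that the two ends would be one molecule with its atoms relabelled, so their energy difference should vanish.

Now I need energies. Here the level is ωB97M-V/def2-TZVP//B3LYP-D3(BJ)/def2-SVP in the gas phase, energies are told in electronic energy and a barrier is measured from the reactant at its lowest located minimum, save where something else is named.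

I take the bare electronic energy as my base. In the calculation, the saddle point stands at a 36.9 kcal/mol barrier in electronic energy above the reactant at its lowest located minimum at ωB97M-V/def2-TZVP//B3LYP-D3(BJ)/def2-SVP in the gas phase. On the height of the saddle point, the blind forecast of 30.5 kcal/mol for the barrier in electronic energy above the reactant at its lowest located minimum at ωB97M-V/def2-TZVP//B3LYP-D3(BJ)/def2-SVP in the gas phase was 6.4 kcal/mol too low.

Next I go through the other kinds of energy, one at a time. With zero-point energy, I get a 36.8 kcal/mol barrier in electronic energy with zero-point energy above the reactant at its lowest located minimum at ωB97M-V/def2-TZVP//B3LYP-D3(BJ)/def2-SVP in the gas phase. Enthalpy gives a 36.0 kcal/mol barrier in enthalpy above the reactant at its lowest located minimum at ωB97M-V/def2-TZVP//B3LYP-D3(BJ)/def2-SVP in the gas phase. Free energy gives a 38.2 kcal/mol barrier in free energy (harmonic, 1 atm) above the reactant at its lowest located minimum at ωB97M-V/def2-TZVP//B3LYP-D3(BJ)/def2-SVP in the gas phase.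

The low modes come next. The treatment after Grimme gives each vibration an entropy between that of a harmonic oscillator and that of a free rotor, closer to the rotor the softer the vibration, while zero-point energy and enthalpy stay harmonic. That treatment yields a 37.8 kcal/mol barrier in free energy (low modes after Grimme, 1 atm) above the reactant at its lowest located minimum at ωB97M-V/def2-TZVP//B3LYP-D3(BJ)/def2-SVP in the gas phase.

The standard state is the last thing to vary. Harmonic free energy now gives a 38.2 kcal/mol barrier in free energy (harmonic, 1 M) above the reactant at its lowest located minimum at ωB97M-V/def2-TZVP//B3LYP-D3(BJ)/def2-SVP in the gas phase. With the low modes after Grimme, I write down a 37.8 kcal/mol barrier in free energy (low modes after Grimme, 1 M) above the reactant at its lowest located minimum at ωB97M-V/def2-TZVP//B3LYP-D3(BJ)/def2-SVP in the gas phase.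

From where do I count? Every barrier so far starts at the reactant at its lowest located minimum. The minimum at the reactant end of the path is a zero of its own, and there I read a 36.9 kcal/mol barrier in electronic energy above the minimum at the reactant end of the path at ωB97M-V/def2-TZVP//B3LYP-D3(BJ)/def2-SVP in the gas phase.

Where does the step lead?

I find a reaction energy of -0.1 kcal/mol in electronic energy between the minima at the two ends of the path at ωB97M-V/def2-TZVP//B3LYP-D3(BJ)/def2-SVP in the gas phase.

I also find a reaction energy of -0.1 kcal/mol in electronic energy between the reactant and the product, each at its lowest located minimum at ωB97M-V/def2-TZVP//B3LYP-D3(BJ)/def2-SVP in the gas phase.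

I note a reaction energy of 0.0 kcal/mol in electronic energy between the minima at the two ends of the path at B3LYP-D3(BJ)/def2-SVP in the gas phase.

The blind forecast of 0.0 kcal/mol for the reaction energy in electronic energy between the reactant and the product, each at its lowest located minimum at ωB97M-V/def2-TZVP//B3LYP-D3(BJ)/def2-SVP in the gas phase was 0.1 kcal/mol too high, which counts as a hit.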